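Question: for the addition of `CC(=O)[C:8]#[N+:5][O-:3]` to `[CH:6]#[C:7]C(C)(C)C`, follow the reaction along its computed path and say where the transition state lies, what the barrier is, and in which order the two new bonds are made.

The bonds change within a ring of five atoms: O3, N5 and C8 from the first molecule, C6 and C7 from the second. With labels the reaction is `CC(=O)[C:8]#[N+:5][O-:3].CC(C)(C)[C:7]#[CH:6]>>CC(=O)[c:8]1[n:5][o:3][c:7](C(C)(C)C)[cH:6]1`. In `CC(=O)[C:8]#[N+:5][O-:3]` the carbon C8 carries the acetyl group and is drawn with a triple bond to N5, which bears a formal positive charge; O3, at the end of this chain of three atoms, bears the formal negative charge. In `CC(C)(C)[C:7]#[CH:6]` the triple bond joins C6, which carries only a hydrogen, to C7, which carries the tert-butyl group. The product `CC(=O)c1cc(C(C)(C)C)on1` is a five-membered ring holding one oxygen and one nitrogen atom side by side.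

Reading the two sides against each other gives the list of changes. C8-C6 forms. O3-C7 forms. So the oxygen ends up on the carbon with the tert-butyl group, and the carbon with the acetyl group ends up next to the ring carbon that keeps its hydrogen. The three bonds already present in the ring, C8-N5, N5-O3 and C6-C7, remain in place as links of the product ring.

Three things are open. Where on the path does the energy reach its top? What are the lengths of the two new bonds there? Are they made at once or in sequence?

Two conventions are needed on the way: what follows is electronic energy at B3LYP-D3(BJ)/def2-SVP in the gas phase wherever nothing else is named, with each barrier counted from the complex of the two partners, and the charges are IAO charges and the bond orders are of Wiberg's kind, in the IAO basis.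

The place to look at is the top of the profile, and there the two distances across the gap between the molecules. 15% into the stretch of the path in which the bonds change, the electronic energy at B3LYP-D3(BJ)/def2-SVP in the gas phase stands at 10.8 kcal/mol above the complex of the two partners; C8-C6 is 2.11 Å long (bond order 0.28), O3-C7 is 2.92 Å long (0.11). For the height of this point the calculation gives a 10.8 kcal/mol barrier in electronic energy above the complex of the two partners at B3LYP-D3(BJ)/def2-SVP in the gas phase. On the same geometries a second method yields a 14.2 kcal/mol barrier in electronic energy above the complex of the two partners at ωB97M-V/def2-TZVP//B3LYP-D3(BJ)/def2-SVP in the gas phase.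

How do the two contacts compare over the whole stretch? As for the sequence, along the path C8-C6 changes before O3-C7.

What remains is the product end, where the question is what has become of the oxygen contact and of the energy once the ring is closed. 99% into the stretch of the path in which the bonds change, the electronic energy at B3LYP-D3(BJ)/def2-SVP in the gas phase stands at 67.9 kcal/mol below the complex of the two partners; C8-C6 is 1.44 Å long (bond order 1.18), O3-C7 is 1.47 Å long (1.03).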